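`c12C(O)=C/C(=N/c3ccccc3)C(c2c(N(CC[N:6](C)C)C)on1)=O.[Br:2][CH2:8]c1ccc(F)cc1`

How high is the barrier for this step, and what do N6-C8 and C8-Br2 measure at its transition state: `c12C(O)=C/C(=N/c3ccccc3)C(c2c(N(CC[N:6](C)C)C)on1)=O.[Br:2][CH2:8]c1ccc(F)cc1>>c1cc(/N=C2/C=C(c3c(c(on3)N(C)CC[N+:6]([CH2:8]c3ccc(F)cc3)(C)C)C2=O)O)ccc1.[Br-:2]`?

On seeing the structures, the forecaster thought of the neutral amine nitrogen N6 pushing bromide off the benzylic carbon C8. The step is an SN2 attack on an alkyl halide by a tertiary amine. Read straight off the drawing, N6 sits on the side chain and carries two methyl groups, while C8 joins the fluorine-bearing ring to Br2. N6-C8 forms and C8-Br2 breaks, and no other bond changes in the drawing. The drawn products carry a positive charge on N6 and a bromide anion, from a neutral pair of reactants.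

The forecaster reasoned that separating these charges should be costly. It thought that attraction within the pair alone would hold the energy down. The amine end of the chain was thought to be a flexible and strongly nucleophilic partner. The forecaster argued that the ring should ease the barrier because it would conjugate with the nearly planar carbon at the saddle point. It judged that the fluorine would have little net effect. It thought that the polar remainder of the substrate might offer some attraction of limited reach. The forecaster reasoned that joining two molecules should add a free-energy cost on top of the electronic barrier. For the geometry, the forecaster reasoned that a benzylic carbon should give a looser transition state, but that the need to separate charge would push it late. It expected C8-Br2 to be well stretched and N6-C8 to be fairly short there.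

Now let us turn to the calculation. OrbMol v2 (a neural network potential) produced both energies and geometries. The zero is the isolated molecules, in gas-phase free energy (Grimme's treatment of low modes, 1 atm and 298 K), where nothing else is named. For your first question, the calculation returns a barrier that comes to 30.0 kcal/mol. The blind forecast of 24.0 kcal/mol for the barrier proved 6.0 kcal/mol too low. The path started from one initial conformer.

Your second question needs the changing bonds side by side. Bond orders (Wiberg) and charges come from GFN2-xTB. Take the outer pictures: the fluorobenzyl bromide has C8-Br2 at 1.97 Å at the path's reactant end, and the product has N6-C8 at 1.53 Å at the path's end. The saddle point has N6-C8-Br2 at 159° in the transition state. The same picture shows N6-C8 with a bond order of 0.35 in the transition state and C8-Br2 with a bond order of 0.43. Now the new bond: the computed structure has N6-C8 at 2.00 Å at the saddle. The guess of 2.08 Å for N6-C8 lay 0.08 Å too long. The breaking bond comes next, with C8-Br2 at 2.60 Å at the saddle. The guess of 2.50 Å for C8-Br2 ended up 0.10 Å too short. The potential approximates ωB97M-V/def2-TZVPD.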